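Two bonds have to form in `O=C1CC[N+:1](=[CH2:8])[N-:4]1.Cl[C:6]#[CH:2]>>O=C1CC[N:1]2[CH2:8][C:6](Cl)=[CH:2][N:4]12`: C8-C6 and N4-C2. I read the rest off the drawing. C8 is the methylene carbon on N1, and it bonds to C6, the alkyne carbon that carries the chlorine. N4 is the negatively charged nitrogen, and it bonds to C2, the alkyne carbon that carries the hydrogen. C8-N1 is drawn double on the left and drops to a single bond on the right. C6-C2 is drawn triple on the left and double on the right. The formal charges on N1 and N4 are gone in the product. The product has two five-membered rings that share a nitrogen-nitrogen bond.

The step drawn here, read from left to right, is a 1,3-dipolar cycloaddition of an azomethine imine to an alkyne.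

Up to here I have structures and nothing else. Three questions stand open. How high is the saddle point between these two ends? Which kind of energy do I mean when I say the barrier? What happens to the figure when I change that kind, step by step?

I settle the convention before I touch a number: unless the sentence names something else, read every energy as electronic energy at ωB97M-V/def2-TZVP on geometries from B3LYP-D3(BJ)/def2-SVP in the gas phase and every barrier as measured from the separated molecules. The calculation gives this step a 10.0 kcal/mol barrier at ωB97M-V/def2-TZVP//B3LYP-D3(BJ)/def2-SVP in the gas phase, in electronic energy, above the separated molecules. That bare electronic figure is my starting point, and I now go through the terms one at a time.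

Vibrations come in next, at their zero-point level. Here the step has an 11.1 kcal/mol barrier at ωB97M-V/def2-TZVP//B3LYP-D3(BJ)/def2-SVP in the gas phase, in electronic energy with zero-point energy, above the separated molecules. The thermal terms of the enthalpy are my next stop. I write down a 10.4 kcal/mol barrier at ωB97M-V/def2-TZVP//B3LYP-D3(BJ)/def2-SVP in the gas phase, in enthalpy, above the separated molecules.

Now I go to the free energy, with every vibration treated as harmonic. That stop brings a 22.3 kcal/mol barrier at ωB97M-V/def2-TZVP//B3LYP-D3(BJ)/def2-SVP in the gas phase, in free energy (harmonic, 1 atm), above the separated molecules. I also note the shift on the geometry level: at B3LYP-D3(BJ)/def2-SVP in the gas phase, free energy (harmonic, 1 atm) in place of electronic energy raises the barrier, counted from the separated molecules, by 12.3 kcal/mol.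

Next I change how the low modes are handled. The computed figure becomes a 22.4 kcal/mol barrier at ωB97M-V/def2-TZVP//B3LYP-D3(BJ)/def2-SVP in the gas phase, in free energy (low modes after Grimme, 1 atm), above the separated molecules.

One choice remains, the reference state. The standard state of a dissolved species is the fixed reference concentration to which its free energy refers, in place of a fixed reference pressure of a gas. With the harmonic modes back in place, I hold a 20.4 kcal/mol barrier at ωB97M-V/def2-TZVP//B3LYP-D3(BJ)/def2-SVP in the gas phase, in free energy (harmonic, 1 M), above the separated molecules. With the low-mode treatment, I hold a 20.5 kcal/mol barrier at ωB97M-V/def2-TZVP//B3LYP-D3(BJ)/def2-SVP in the gas phase, in free energy (low modes after Grimme, 1 M), above the separated molecules.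

Every one of these figures belongs to the one saddle point. Now I turn to where the step leads, the fused product.

The step ends with a -59.0 kcal/mol reaction energy at B3LYP-D3(BJ)/def2-SVP in the gas phase, in electronic energy, between the minima at the two ends of the path.

The calculation also holds a -58.6 kcal/mol reaction energy at ωB97M-V/def2-TZVP//B3LYP-D3(BJ)/def2-SVP in the gas phase, in electronic energy, between the minima at the two ends of the path.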